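The forecaster could see the structures and which bonds change, along with the level and the medium of the calculation, and it could see no number from that calculation. The reaction as drawn is `C1CC([C:5]([CH:3]=[C:2]=[O:1])=[O:4])C1.C[C:7]#[CH:9]>>C[c:7]1[o:4][c:5](C2CCC2)[cH:3][c:2](=[O:1])[cH:9]1`. The step drawn here, read from left to right, is a [4+2] cycloaddition of an alpha-oxoketene with an alkyne to a 4H-pyran-4-one. Partner A is `[O:1]=[C:2]=[CH:3][C:5](=[O:4])C1CCC1`, which bears O1, C2, C3, O4 and C5, and partner B is `[CH:9]#[C:7]C`, which bears C7 and C9. Two bonds form, O4-C7 and C2-C9. The product carries a six-membered ring, with a methyl group on C7 and a cyclobutyl group on C5. O1 stays on C2 as a carbonyl oxygen.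

What should the saddle point look like? The forecaster reasoned that the ketene carbon C2 would be strongly electrophilic. It reasoned that the carbonyl oxygen O4 would bond only once the ring was nearly closed. The forecaster thought the methyl group would push electron density toward the terminal carbon C9. It inferred that C9 would be the nucleophilic end and that C7 would be the more electrophilic carbon. C9 should therefore attack C2 first, while the O4-C7 bond should lag behind. The forecaster expected a short C2-C9 distance at the saddle point and a still long O4-C7 distance. The forecaster concluded that the saddle point should sit midway along the overall path. It reasoned that C2-C9 would be substantially formed there and that O4-C7 would be barely begun.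

How high should the step lie? The forecaster judged that an alkyne would be a reluctant partner for this ketene. It expected the cyclobutyl group on C5 to add no strong activation. It reasoned that the cost of bringing two molecules together should raise the free-energy barrier further.

Where do the new bonds stand at the saddle point? The optimised structure has C2-C9 at 2.01 Å at the transition state. The forecast of 2.02 Å for C2-C9 is 0.01 Å longer than the calculated value and counts as a hit. The oxygen side of the ring shows O4-C7 at 2.32 Å. The forecast of 2.45 Å for O4-C7 is 0.13 Å longer than the calculated value and counts as a hit. In the product the distances are O4-C7 at 1.36 Å at the product end of the path and C2-C9 at 1.47 Å.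

By bond order is meant the Wiberg bond order in the IAO basis, by charge the IAO charge, at B3LYP-D3(BJ)/def2-SVP. How far has each bond come at the saddle point, then? The structure holds C2-C9 with a bond order of 0.38 at the transition state and O4-C7 with a bond order of 0.13. Within partner A stand C5-C3 with a bond order of 1.21, C3-C2 with a bond order of 1.43 and O4-C5 with a bond order of 1.61. The two remaining multiple bonds appear as O1-C2 with a bond order of 1.91 and C7-C9 with a bond order of 2.45. Along the path as a whole, C2-C9 stands at 35% of its change in bond order, and O4-C7 stands at 12% of its change in bond order. On average the two forming bonds stand at 23% of their change in bond order. As to the place of the saddle point on the path, the blind forecast that the transition state would be central does not hold: the saddle point is early.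

How many stages does the path have? The path runs in one stage.

Now the energies. Energies are given in free energy (low modes after Grimme, 1 atm) at ωB97M-V/def2-TZVP//B3LYP-D3(BJ)/def2-SVP in the gas phase, unless something else is named, and a barrier is counted from the separated molecules. Which pair of frontier orbitals lies closer in the free partners? The calculation places the HOMO of partner B at -7.3 eV at B3LYP-D3(BJ)/def2-SVP and the LUMO of partner A at -1.6 eV at B3LYP-D3(BJ)/def2-SVP. The gap from the HOMO of partner B to the LUMO of partner A at B3LYP-D3(BJ)/def2-SVP, 5.7 eV, is smaller than the gap from the HOMO of partner A to the LUMO of partner B at B3LYP-D3(BJ)/def2-SVP, 8.3 eV. On the way to the saddle point charge passes between the two molecules: partner B has given up 0.20 e of charge at the transition state, and partner A has taken up 0.20 e of charge at the transition state.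

What does it cost to bring the partners into this shape? The electronic distortion energy of partner A at B3LYP-D3(BJ)/def2-SVP in the gas phase, 18.5 kcal/mol, is larger than that of partner B, 9.2 kcal/mol. Between the two partners in that shape the calculation has an electronic interaction energy of -15.5 kcal/mol between the two distorted partners at the transition state at B3LYP-D3(BJ)/def2-SVP in the gas phase.

How high, finally, does the step lie? The reaction as a whole comes out with a reaction energy of -39.9 kcal/mol in free energy (low modes after Grimme, 1 atm) between the separate, relaxed molecules of the two sides at ωB97M-V/def2-TZVP//B3LYP-D3(BJ)/def2-SVP in the gas phase. The electronic profile has a 12.1 kcal/mol barrier in electronic energy above the separated molecules at B3LYP-D3(BJ)/def2-SVP in the gas phase. The step itself then stands at a 32.8 kcal/mol barrier in free energy (low modes after Grimme, 1 atm) above the separated molecules at ωB97M-V/def2-TZVP//B3LYP-D3(BJ)/def2-SVP in the gas phase. The blind forecast of 34.0 kcal/mol for the barrier in free energy (low modes after Grimme, 1 atm) above the separated molecules at ωB97M-V/def2-TZVP//B3LYP-D3(BJ)/def2-SVP in the gas phase lies 1.2 kcal/mol over the calculated value and counts as a hit.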